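What sits on and next to the reacting atoms? The step as drawn is `C[C:4]1(C)[CH:6]=[C:8](C(=O)C(F)(F)F)[CH:3]=[CH:1][S:9]1>>C[C:4](C)=[CH:6]/[C:8](C(=O)C(F)(F)F)=[CH:3]\[CH:1]=[S:9]`. C4 carries two methyl groups and is bonded to S9 and C6. C6, C3 and C1 each carry one hydrogen, and C8 carries a trifluoroacetyl group, a ketone carbonyl bonded to a trifluoromethyl group. S9 carries no substituent.

The step drawn here, read from left to right, is a six-electron ring opening of a 2H-thiopyran, in which the bond from sulfur to the saturated ring carbon breaks, to an open-chain thiocarbonyl compound with a cis middle double bond.

What is each molecule? On the left, S9, C4, C6, C8, C3 and C1 make up a six-membered ring, with double bonds at C6-C8 and C3-C1. On the right stands an open chain of the same six atoms, running from S9 to C4, with double and single bonds alternating along it.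

Which bonds are gone, and which are new? S9-C4 breaks. No new pair of atoms becomes bonded on the product side. C4-C6 rises to a double bond, C6-C8 drops to a single bond, C8-C3 rises to a double bond, C3-C1 drops to a single bond, and S9-C1 rises to a double bond.

What stands at the two ends of the chain? At one end, C4 is a double-bonded carbon bearing two methyl groups. At the other end, S9 is bonded to C1 alone, and C1 bears one hydrogen.

The geometries come from B3LYP-D3(BJ)/def2-SVP and stay the same at both levels; electronic energies in the gas phase are used throughout; each reaction energy is taken between the reactant and the product, each at its lowest located minimum. From M06-2X/def2-TZVP to ωB97M-V/def2-TZVP this step's reaction energy goes from 21.3 kcal/mol to 22.5 kcal/mol; the shift is +1.2 kcal/mol. Among the 290 steps counted for this class, the shift has a median of +1.4 kcal/mol, eight of ten from +0.8 kcal/mol to +1.7 kcal/mol; this step is among those counted and lies inside that span. With a further step of this class in hand, add 1.4 kcal/mol to the value at M06-2X/def2-TZVP, and the result estimates that step's reaction energy at ωB97M-V/def2-TZVP, allowing 0.6 kcal/mol, as far as that span reaches from the median; that margin is on the change of level alone. For this step the rule yields 21.3 kcal/mol plus 1.4 kcal/mol, that is 22.7 kcal/mol, against 22.5 kcal/mol at ωB97M-V/def2-TZVP, a gap of 0.2 kcal/mol, inside the margin.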